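`n1c2c(cc(Cl)cc2)sc1NC(=O)c1cc[c:1]c(OC[CH:4]=[CH2:6])c1O`

Take this step and keep your eye on C4-C1 and C6-C4: `n1c2c(cc(Cl)cc2)sc1NC(=O)c1cc[c:1]c(OC[CH:4]=[CH2:6])c1O>>c1c2c(sc(n2)NC(=O)c2cc[c:1]3c(c2O)OC[C@H:4]3[CH2:6])cc(Cl)c1`. C4-C1 forms, and no bond breaks. C6-C4 becomes a single bond, and in the product C6 is drawn with the unpaired electron. As drawn, the step is a closure of a five-membered ring by an aryl radical on an allyl group.

What sits around the reacting atoms? C1 is the ring carbon that carries the unpaired electron in the reactant. Its neighbouring ring carbon bears the oxygen of the allyl group, that oxygen bears a methylene, and the methylene is joined to C4. C4 is the middle carbon of the allyl group, and C6 is its terminal carbon. The same benzene ring also carries a hydroxyl group and an amide.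

Now you have three questions. How long is the double bond before anything happens? The calculation returns a C6-C4 separation of 1.32 Å in the path's first minimum. How close do the two carbons come at the top of the barrier, and what has happened to the double bond there? The optimised structure has a C4-C1 separation of 2.29 Å in the transition state, alongside C6-C4 measuring 1.35 Å at the saddle point. And in the finished ring? There you find a C4-C1 separation of 1.52 Å at the product end of the path and C6-C4 measuring 1.48 Å at the path's product end.

Now for the energies. Note that counting starts at the reactant-side minimum, in gas-phase electronic energy. The origin of the structures and energies is a neural network potential named OrbMol v2. How high is the climb? This step has a 3.2 kcal/mol barrier. And where does it finish? The calculation shows a reaction energy that comes to -32.3 kcal/mol from start to end of the path. The path began from a single starting conformer. The potential mimics ωB97M-V/def2-TZVPD.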